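`COC(OC)[C@H:4]([CH:2]=[CH2:3])[N+:9](C)(C)[O-:6]`

What does exchanging the dimethoxymethyl group on C4 for a 4-bromophenyl group do to the step that shifts the nitrogen-oxygen unit from C4 to C3?

Begin with the drawings. In `[CH2:3]=[CH:2][C@@H:4](C(OC)OC)[N+:9](C)(C)[O-:6]` a dimethoxymethyl group sits on C4, the carbon that also bears N9 and the vinyl carbon C2. In `[CH2:3]=[CH:2][C@H:4](c1ccc(Br)cc1)[N+:9](C)(C)[O-:6]` a 4-bromophenyl group sits on that same carbon. N9 carries two methyl groups, the positive formal charge and O6, which bears the negative one. C2 is double-bonded to the terminal carbon C3. For the dimethoxymethyl member the step is drawn as `COC(OC)[C@H:4]([CH:2]=[CH2:3])[N+:9](C)(C)[O-:6]>>COC(OC)/[CH:4]=[CH:2]/[CH2:3][O:6][N:9](C)C`. The 4-bromophenyl member goes the same way to `C[N:9](C)[O:6][CH2:3]/[CH:2]=[CH:4]/c1ccc(Br)cc1`. C3-O6 forms and C4-N9 breaks, while C2-C4 rises to a double bond and C3-C2 drops to a single bond. The varied group stands on C4, an atom that loses a bond.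

The forecaster reasoned that the stretched C4-N9 bond would leave partial charge and radical character on C4. It reasoned that the ring of the 4-bromophenyl group would overlap with the forming C2-C4 double bond and delocalize both. It judged that the para bromine would leave this conjugation intact. The dimethoxymethyl group should offer no such conjugation, and its two oxygens should pull electron density away from C4. The forecaster concluded that the 4-bromophenyl member would have the lower barrier, and it guessed a size for the gap between the two.

What follows is electronic energy at ωB97M-V/def2-TZVP on geometries from B3LYP-D3(BJ)/def2-SVP in the gas phase, with each barrier counted from the reactant at its lowest located minimum, wherever nothing else is named. Concerning the two barriers, the blind forecast that the 4-bromophenyl member would have the lower barrier holds: the barrier in electronic energy above the reactant at its lowest located minimum at ωB97M-V/def2-TZVP//B3LYP-D3(BJ)/def2-SVP in the gas phase for the 4-bromophenyl member, 15.3 kcal/mol, is lower than that for the dimethoxymethyl member, 19.9 kcal/mol. Between the two members, the barrier in electronic energy above the reactant at its lowest located minimum at ωB97M-V/def2-TZVP//B3LYP-D3(BJ)/def2-SVP in the gas phase of the 4-bromophenyl member lies 4.6 kcal/mol below that of the dimethoxymethyl member. As for the size of the gap, the blind forecast of 3.0 kcal/mol for the gap by which the 4-bromophenyl member would lie below the other, both barriers taken in electronic energy above the reactant at its lowest located minimum at ωB97M-V/def2-TZVP//B3LYP-D3(BJ)/def2-SVP in the gas phase, came out 1.6 kcal/mol too small, which counts as a hit.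

Each member's transition state is the place to look now. Bond orders are Wiberg bond orders in the IAO basis and charges are IAO charges, at B3LYP-D3(BJ)/def2-SVP. The group stands on C4. The bond to ask about next is C4-N9: C4-N9 at the transition state of the dimethoxymethyl member, 2.15 Å, is longer than that bond at the transition state of the 4-bromophenyl member, 1.99 Å. The other bond joins the oxygen to the vinyl end: C3-O6 at the transition state of the dimethoxymethyl member, 2.27 Å, is shorter than that bond at the transition state of the 4-bromophenyl member, 2.67 Å. Taking each member by itself, C4-N9 is further along than C3-O6 at the transition state of the dimethoxymethyl member, and C4-N9 is further along than C3-O6 at the transition state of the 4-bromophenyl member. As to the place on the path, the transition state of the dimethoxymethyl member is central, and the transition state of the 4-bromophenyl member is early. At the end of the step, the reaction energy in electronic energy between the reactant and the product, each at its lowest located minimum at ωB97M-V/def2-TZVP//B3LYP-D3(BJ)/def2-SVP in the gas phase for the 4-bromophenyl member, -14.3 kcal/mol, is lower than that for the dimethoxymethyl member, -11.5 kcal/mol.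

Then come the charges on the reacting atoms. At the carbon bearing the group, the charge on C4 at the transition state of the dimethoxymethyl member, -0.14 e, is more negative than that at the transition state of the 4-bromophenyl member, -0.11 e. At the vinyl end, the charge on C3 at the transition state of the dimethoxymethyl member, -0.20 e, is more positive than that at the transition state of the 4-bromophenyl member, -0.24 e. For the oxygen, the charge on O6 at the transition state of the 4-bromophenyl member, -0.53 e, is more negative than that at the transition state of the dimethoxymethyl member, -0.47 e. For the nitrogen, the charge on N9 at the transition state of the 4-bromophenyl member, 0.24 e, is more positive than that at the transition state of the dimethoxymethyl member, 0.19 e.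

Does the charge on N9 go along with the barrier in this pair?

In this pair the lower barrier in electronic energy above the reactant at its lowest located minimum at ωB97M-V/def2-TZVP//B3LYP-D3(BJ)/def2-SVP in the gas phase goes with the more positive charge on N9 at the transition state.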